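The question is what barrier the step `COB(OC)[C@@H]1[C@@H](C)[C@@H:8]2[CH:6]=[N:9][C@H:1]1[N:4]=[N:5]2>>COB(OC)[C@@H]1[C@@H](C)[CH:8]=[CH:6][N:9]=[CH:1]1.[N:5]#[N:4]` has, and how the quoted value depends on the kind of energy chosen. C1 and C8 are the two bridgehead carbons of the reactant. C1 carries N4 and N9 and is joined to the ring carbon that bears the dimethoxyboryl group. C8 carries N5 and C6 and is joined to the ring carbon that bears the methyl group. Two unsaturated bridges link C1 and C8: the azo bridge of N4 and N5, and the imine bridge of C6 and N9.

The step drawn here, read from left to right, is a retro-Diels-Alder loss of dinitrogen from the bicyclic adduct of an azine and an alkene.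

Two bonds break, C8-N5 and N4-C1. On the right stand dinitrogen and a six-membered ring in which C8-C6 and C1-N9 are double bonds and N9-C6 is a single bond.

The forecaster reasoned that both carbon-nitrogen bonds would stretch at once in a single concerted event. The imine bridge should ease the transition state by becoming part of a conjugated system as they break. The forecaster argued that the new triple bond and the release of a very stable small molecule would supply the driving force of the reaction. The forecaster thought that the conjugated product ring would add to that drive.

Unless something else is named, an energy here is an electronic energy at ωB97M-V/def2-TZVP on geometries from B3LYP-D3(BJ)/def2-SVP in the gas phase, and a barrier is counted from the reactant at its lowest located minimum. The first matter is the height of the climb in bare electronic energy. For the saddle point of this step, the calculation gives a 12.1 kcal/mol barrier in electronic energy above the reactant at its lowest located minimum at ωB97M-V/def2-TZVP//B3LYP-D3(BJ)/def2-SVP in the gas phase. The blind forecast of 24.0 kcal/mol for the barrier in electronic energy above the reactant at its lowest located minimum at ωB97M-V/def2-TZVP//B3LYP-D3(BJ)/def2-SVP in the gas phase was 11.9 kcal/mol too high.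

The zero-point term comes next, with a 10.1 kcal/mol barrier in electronic energy with zero-point energy above the reactant at its lowest located minimum at ωB97M-V/def2-TZVP//B3LYP-D3(BJ)/def2-SVP in the gas phase. The step after that brings a 10.4 kcal/mol barrier in enthalpy above the reactant at its lowest located minimum at ωB97M-V/def2-TZVP//B3LYP-D3(BJ)/def2-SVP in the gas phase. Thermal treatment of the whole molecule then yields a 9.8 kcal/mol barrier in free energy (harmonic, 1 atm) above the reactant at its lowest located minimum at ωB97M-V/def2-TZVP//B3LYP-D3(BJ)/def2-SVP in the gas phase. The handling of the low modes is a further choice, and it brings a 9.9 kcal/mol barrier in free energy (low modes after Grimme, 1 atm) above the reactant at its lowest located minimum at ωB97M-V/def2-TZVP//B3LYP-D3(BJ)/def2-SVP in the gas phase.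

The standard state of a free energy for dissolved species is the fixed reference concentration at which every species is counted. On that footing, the harmonic treatment yields a 9.8 kcal/mol barrier in free energy (harmonic, 1 M) above the reactant at its lowest located minimum at ωB97M-V/def2-TZVP//B3LYP-D3(BJ)/def2-SVP in the gas phase. The treatment of the low modes on the same footing brings a 9.9 kcal/mol barrier in free energy (low modes after Grimme, 1 M) above the reactant at its lowest located minimum at ωB97M-V/def2-TZVP//B3LYP-D3(BJ)/def2-SVP in the gas phase.

The remaining question is where the step leads. The path ends in a -34.2 kcal/mol reaction energy in electronic energy between the minima at the two ends of the path at ωB97M-V/def2-TZVP//B3LYP-D3(BJ)/def2-SVP in the gas phase. A second figure for the path is a -31.6 kcal/mol reaction energy in electronic energy between the minima at the two ends of the path at B3LYP-D3(BJ)/def2-SVP in the gas phase. The two products, once apart, give a -32.7 kcal/mol reaction energy in electronic energy between the separate, relaxed molecules of the two sides at ωB97M-V/def2-TZVP//B3LYP-D3(BJ)/def2-SVP in the gas phase. The blind forecast of -42.0 kcal/mol for the reaction energy in electronic energy between the separate, relaxed molecules of the two sides at ωB97M-V/def2-TZVP//B3LYP-D3(BJ)/def2-SVP in the gas phase was 9.3 kcal/mol too low.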